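The diene `[CH2:7]=[CH:1][C:4](=[CH2:5])C` carries a methyl group on C4, next to the methylene end C5. C1 stands between C4 and the second methylene end, C7. The thiocarbonyl partner `C[CH:2]=[S:8]` carries a methyl group on C2, the carbon double-bonded to S8. The step as drawn runs `C[C:4]([CH:1]=[CH2:7])=[CH2:5].C[CH:2]=[S:8]>>C[C:4]1=[CH:1][CH2:7][S:8][C@H:2](C)[CH2:5]1`. The step drawn here, read from left to right, is a hetero-Diels-Alder reaction of a diene with a thiocarbonyl compound.

What changes in the bonds? C5-C2 forms and C7-S8 forms. C4-C1 rises to a double bond. C5-C4, C1-C7 and C2-S8 each drop to a single bond. At the transition state the reacting atoms form a ring of six atoms, and its shape is endo, with methyl as the reference group.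

What do the structures promise before any energy is known? The forecaster reasoned that the carbon-sulfur pi bond would be weak and polarizable, with a low-lying empty orbital. It expected that orbital to match well with the diene. The forecaster concluded that the barrier would be lower than for an all-carbon cycloaddition. For the overall energy, the forecaster reasoned that a weak carbon-sulfur pi bond and a carbon-carbon pi bond would be traded for two new sigma bonds. One would expect a large gain from that trade because the lost carbon-sulfur pi bond would be weak. The step should be strongly exothermic.

How high is the climb? The level is ωB97M-V/def2-TZVP//B3LYP-D3(BJ)/def2-SVP in the gas phase and the energies are given in electronic energy, unless something else is named; a barrier is counted from the separated molecules. The calculation gives a barrier of 10.8 kcal/mol in electronic energy above the separated molecules at ωB97M-V/def2-TZVP//B3LYP-D3(BJ)/def2-SVP in the gas phase. The blind forecast of 10.0 kcal/mol for the barrier in electronic energy above the separated molecules at ωB97M-V/def2-TZVP//B3LYP-D3(BJ)/def2-SVP in the gas phase lies 0.8 kcal/mol under the calculated value and counts as a hit.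

From where is that barrier counted? The two partners form a complex, a starting point of its own. The same saddle point carries a barrier of 11.6 kcal/mol in electronic energy above the complex of the two partners at ωB97M-V/def2-TZVP//B3LYP-D3(BJ)/def2-SVP in the gas phase. Counted from the complex of the two partners the barrier in electronic energy at B3LYP-D3(BJ)/def2-SVP in the gas phase is 2.0 kcal/mol higher than counted from the separated molecules. Keep basis-set superposition in mind: with a double-zeta basis, partners that sit close use each other's basis functions, so the complex and the saddle point both come out a few kcal/mol too low relative to the separated molecules.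

What does the level of theory do to the same saddle point? On the geometries optimised at B3LYP-D3(BJ)/def2-SVP, the saddle point's and those of the minima on both sides, the barrier in electronic energy above the separated molecules in the gas phase comes to 4.6 kcal/mol at B3LYP-D3(BJ)/def2-SVP, 7.2 kcal/mol at B3LYP-D3(BJ)/def2-TZVP, 6.9 kcal/mol at M06-2X/6-31G(d) and 10.8 kcal/mol at ωB97M-V/def2-TZVP. Set against B3LYP-D3(BJ)/def2-SVP, B3LYP-D3(BJ)/def2-TZVP//B3LYP-D3(BJ)/def2-SVP raises the barrier, counted from the separated molecules, by 2.6 kcal/mol, both in electronic energy in the gas phase. Set against B3LYP-D3(BJ)/def2-SVP, M06-2X/6-31G(d)//B3LYP-D3(BJ)/def2-SVP raises the barrier, counted from the separated molecules, by 2.3 kcal/mol, both in electronic energy in the gas phase.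

Where does the step lead? The path ends with a -39.8 kcal/mol reaction energy in electronic energy between the minima at the two ends of the path at ωB97M-V/def2-TZVP//B3LYP-D3(BJ)/def2-SVP in the gas phase. Its minima also have a -37.1 kcal/mol reaction energy in electronic energy between the minima at the two ends of the path at B3LYP-D3(BJ)/def2-SVP in the gas phase. The two sides show a -43.7 kcal/mol reaction energy in electronic energy between the separate, relaxed molecules of the two sides at ωB97M-V/def2-TZVP//B3LYP-D3(BJ)/def2-SVP in the gas phase. The blind forecast of -36.0 kcal/mol for the reaction energy in electronic energy between the separate, relaxed molecules of the two sides at ωB97M-V/def2-TZVP//B3LYP-D3(BJ)/def2-SVP in the gas phase lies 7.7 kcal/mol over the calculated value.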